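`C[C:9](=O)[C@@:6]1(C)[CH:4]=[CH:2][C:1](F)=[CH:5]1`

In the reactant the saturated ring carbon C6 carries an acetyl group, attached through its carbonyl carbon C9, and a methyl group. Its ring neighbour C4 carries a hydrogen and is double-bonded to C2. The fluorine stands on C1, which is joined to C6 through C5.

The reaction as drawn is `C[C:9](=O)[C@@:6]1(C)[CH:4]=[CH:2][C:1](F)=[CH:5]1>>C[C:9](=O)[C@@H:4]1[C:6](C)=[CH:5][C:1](F)=[CH:2]1`. The step drawn here, read from left to right, is a [1,5]-sigmatropic shift of an acyl group around a cyclopentadiene ring. C9-C4 forms and C9-C6 breaks; C6-C5 rises to a double bond and C4-C2 drops to a single bond, while C2-C1 rises to a double bond and C1-C5 drops to a single bond. In the drawn product C4 bears the acetyl group and a hydrogen, and C6 bears the methyl group as a ring carbon double-bonded to C5.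

The forecaster reasoned that C9 would bridge two adjacent ring carbons, so the path should run in one stage through a single transition state with no intermediate. It reasoned that the carbonyl carbon could engage the ring pi system through its own pi bond, and that this should bring the barrier below that of a methyl shift on the same ring. The forecaster expected the breaking and forming bonds to change together. The migrating carbon should then stand roughly midway between its two ring carbons at a central transition state.

Unless something else is named, an energy here is an electronic energy at B3LYP-D3(BJ)/def2-SVP in the gas phase and a barrier is counted from the minimum at the reactant end of the path. The bond orders are of Wiberg's kind, in the IAO basis. Attention belongs on C9 and its distances to C4 and C6. In the calculation, 2% of the way along the stretch of the path in which the bonds change, the electronic energy at B3LYP-D3(BJ)/def2-SVP in the gas phase lies 4.7 kcal/mol above the minimum at the reactant end of the path; C9-C4 measures 2.27 Å (bond order 0.07), C9-C6 measures 1.59 Å (0.85).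

Where along this stretch does the transition state lie? 51% of the stretch of the path in which the bonds change lies before the transition state. The blind forecast that the transition state would be central holds: early or late is judged here by the bond orders: on average the two forming and breaking bonds have come 49% of their way at the transition state (early under 40%, late over 60%), which makes it central; the place on the way, in per cent of the stretch, is a second measure.

For the height of that transition state, the calculation gives a 22.0 kcal/mol barrier in electronic energy above the minimum at the reactant end of the path at ωB97M-V/def2-TZVP//B3LYP-D3(BJ)/def2-SVP in the gas phase. Beside it stands a 19.3 kcal/mol barrier in electronic energy above the minimum at the reactant end of the path at B3LYP-D3(BJ)/def2-SVP in the gas phase. The blind forecast of 23.0 kcal/mol for the barrier in electronic energy above the minimum at the reactant end of the path at B3LYP-D3(BJ)/def2-SVP in the gas phase turned out 3.7 kcal/mol too high. As for the profile, the blind forecast that the path would run in one stage holds: the path runs in one stage.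

Do C9-C4 and C9-C6 change together or one after the other? C9-C4 has made half of its change by 55% of the stretch of the path in which the bonds change; C9-C6 has made half of its change by 48% of that stretch. The blind forecast that the two bonds would change together along the path has the numbers leaning against it: they put the breaking bond C9-C6 ahead, though not by enough on every measure for a firm call.

Then C9-C4 and C9-C6 come up once more. On the computed path, 98% of the way along the stretch of the path in which the bonds change, the electronic energy at B3LYP-D3(BJ)/def2-SVP in the gas phase lies 2.8 kcal/mol above the minimum at the reactant end of the path; C9-C4 measures 1.58 Å (bond order 0.87), C9-C6 measures 2.28 Å (0.07). The point at 98% of that stretch is not the path's end: its energy stands 6.0 kcal/mol above the minimum at the product end of the path. The step has a reaction energy that comes to -3.2 kcal/mol in electronic energy between the minima at the two ends of the path at B3LYP-D3(BJ)/def2-SVP in the gas phase.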